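`Clc1ccccc1[C:2]#[N+:5][O-:3].CO[C:6]#[CH:7]>>CO[c:6]1[c:2](-c2ccccc2Cl)[n:5][o:3][cH:7]1`

`Clc1ccccc1[C:2]#[N+:5][O-:3].FC(F)(F)[C:6]#[CH:7]>>FC(F)(F)[c:6]1[c:2](-c2ccccc2Cl)[n:5][o:3][cH:7]1`

The pair shown is made of two reactions of a single class: each time, from left to right as drawn, a 1,3-dipolar cycloaddition of a nitrile oxide to an alkyne.

One group separates the two reactions: on C6 the methoxy member bears a methoxy group, attached through its oxygen, and the trifluoromethyl member bears a trifluoromethyl group, attached through its carbon. On the left-hand side of each reaction stand two molecules. One, identical in both members, is a nitrile oxide: C2 carries an ortho-chlorophenyl group and is triply bonded to N5, which bears a positive formal charge and is joined to O3, which bears a negative one. The other is an alkyne with a triple bond between C6 and C7, where C6 holds the varied group and C7 a hydrogen. On the right-hand side of each reaction stands one neutral molecule, with a five-membered ring running through C2, N5, O3, C7 and C6 and back to C2. Two bonds are new on this side: C2-C6 forms and O3-C7 forms. The triple bonds C2-N5 and C6-C7 are gone, as are the two formal charges; each of these atom pairs remains bonded within the ring. The varied group sits directly on an atom whose bonds change, on both sides: on an alkyne carbon on the left, and on the ring carbon C6 on the right, next to C2 and C7.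

The four reaction energies are computed at B3LYP-D3(BJ)/def2-SVP for the gas phase; reactants and products keep the structures optimised at B3LYP-D3(BJ)/def2-SVP, where their harmonic frequencies are computed as well; a reaction energy is, for both members, the difference between the separate, relaxed molecules of the two sides, left-hand side subtracted from right-hand side; a difference of 1.0 kcal/mol or less is too close to call; above that, the lower reaction energy is the more negative or less positive one; a molecule's zero-point-corrected energy takes in, beside the electronic energy, the energy that its harmonic vibrations keep at absolute zero.

The methoxy member's reaction energy in electronic energy amounts to -81.9 kcal/mol, the trifluoromethyl member's to -83.2 kcal/mol; the two differ by 1.3 kcal/mol, with the trifluoromethyl member the lower.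

In the zero-point-corrected energy the reaction energy of the methoxy member is -77.1 kcal/mol and that of the trifluoromethyl member -78.8 kcal/mol; the difference comes to 1.7 kcal/mol, and the lower value belongs to the trifluoromethyl member.

The difference, the trifluoromethyl member's reaction energy less the methoxy member's, is what a formal exchange would cost or give: the trifluoromethyl member's reaction forwards together with the methoxy member's backwards.

As the kind of energy changes, the methoxy member's reaction energy shifts by +4.8 kcal/mol, the trifluoromethyl member's by +4.4 kcal/mol: the difference goes from -1.3 kcal/mol to -1.7 kcal/mol, a change of 0.4 kcal/mol.

For 245 counted pairs from 172 reactions of the class, a pair's difference changes by a median of 0.2 kcal/mol, against 4.8 kcal/mol for a reaction energy alone, both as sizes; in eight pairs out of ten the change is 0.4 kcal/mol or less; for the 156 pairs that can be ranked in electronic energy, the ranking in the zero-point-corrected energy is the same in 152, reversed in none and too close to call in 4; this pair was itself counted for the class.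

For one more pair from the class, the difference in electronic energy is kept as the estimate in the zero-point-corrected energy, with 0.4 kcal/mol either way covering eight cases out of ten; the lower member stays the lower in 152 of 156 pairs that can be ranked; for a single reaction energy the median shift is 4.8 kcal/mol: at least twice a difference's 0.2 kcal/mol; the accuracy of the harmonic treatment is not what these counts test.

Carried over unchanged, this pair's difference would be off by 0.4 kcal/mol, within the 0.4 kcal/mol allowed; the ranking is the same both times: the trifluoromethyl member lies lower in electronic energy and in the zero-point-corrected energy.

How often such an estimate holds was counted on some computed cases of the class; for further cases it may hold less often.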